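A: The bonds to make and break stand in this reaction: `c1c(ccc(c1)F)-c1nc2c(c(c1)-c1[nH]c3ccc[n:3]c3n1)cccc2.c1cc(F)ccc1[CH2:8][Br:5]>>c1c(ccc(F)c1)-c1nc2ccccc2c(-c2[nH]c3c([n+:3]([CH2:8]c4ccc(cc4)F)ccc3)n2)c1.[Br-:5]`. N3-C8 forms and C8-Br5 breaks. N3 is a ring nitrogen of the substrate and C8 is the methylene carbon of the fluorobenzyl bromide. In the product, N3 carries a formal positive charge and bromide stands apart as an anion.

B: The change drawn is an SN2 attack on an alkyl halide by a pyridine-type nitrogen. How high is its barrier, then? Which kind of energy does that number use, and where does the count begin?

A: Fix the terms: barriers count from the isolated molecules, in gas-phase electronic energy, unless noted. Both energies and geometries come from the neural network potential OrbMol v2. For this saddle point the calculation gives a barrier of 21.9 kcal/mol, in electronic energy, above the separated molecules. The path was traced from one starting conformer.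

B: Now the kind of energy. What happens to that number once the vibrations enter?

A: The treatment of low modes needs a word. After Grimme, each vibration's entropy lies between that of a harmonic oscillator and that of a free rotor, the softer the vibration the closer to the rotor, while zero-point energy and enthalpy stay harmonic. On that footing the same saddle point stands at a barrier of 37.6 kcal/mol, in free energy (298 K, 1 atm, Grimme's treatment of low modes), above the isolated molecules. Free energy instead of electronic energy raises the barrier from the isolated molecules by 15.7 kcal/mol.

B: And the zero of the count? Is that open as well?

A: It is, and the two partners offer a second zero. With that zero the saddle point stands at a barrier of 32.6 kcal/mol, in electronic energy, above the two partners' complex. The electronic barrier is 10.7 kcal/mol higher from the complex of both partners than from the separate molecules. Beside it stands a barrier of 33.7 kcal/mol, in free energy, above the complex of both partners. The potential mimics ωB97M-V/def2-TZVPD.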